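`C[S@@:3](=[O:5])[CH2:6][CH:1]1CCCC1`

The bonds that have to be made and broken, H1-O5, H1-C1 and C6-S3, stand in the reaction as drawn: `C[S@@:3](=[O:5])[CH2:6][CH:1]1CCCC1>>C[S:3][OH:5].C1CC[C:1](=[CH2:6])C1`. As drawn, from left to right, this step is a sulfoxide syn elimination.

The reactant is one neutral molecule, and no atom in it is drawn with a formal charge. Its sulfur, S3, carries three groups: a methyl group, the oxygen O5, joined by a drawn double bond, and the methylene carbon C6. The drawing also specifies the configuration at S3, a stereocentre. C6 links S3 to C1, a member of a saturated carbocycle. That carbocycle is a cyclopentane, with five carbons and no further substituent beyond the side chain. C1 bears two ring neighbours, C6 and the hydrogen H1. The two paths round the ring from C1 are identical, so C1 is no stereocentre.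

One molecule gives two. H1-C1 breaks and H1-O5 forms, which places the hydrogen on oxygen. C6-S3 breaks, which parts the sulfur fragment from the carbon skeleton. C1-C6 rises to a double bond.

The sulfur product is `C[S:3][OH:5]`, a sulfenic acid: O5 now bears the former H1, S3 has a single bond to O5 and keeps its methyl group, and S3 is no longer a stereocentre. The hydrocarbon product is `[CH2:6]=[C:1]1CCCC1`, methylenecyclopentane: the ring is intact, and C1 now bears a methylene end, C6, through the new double bond.

Geometries from B3LYP-D3(BJ)/def2-SVP; on them electronic energies in the gas phase, barriers from the reactant at its lowest located minimum.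

This step's barrier is 36.0 kcal/mol at M06-2X/def2-TZVP and 37.4 kcal/mol at ωB97M-V/def2-TZVP: it moves by +1.4 kcal/mol. Among the 35 steps of its class computed alike the median move is +1.6 kcal/mol; between +1.1 kcal/mol and +1.9 kcal/mol lie eight of ten: this step lies inside that span. For a next step of this class computed alike: add the class's median to the barrier at M06-2X/def2-TZVP and allow for 0.5 kcal/mol: in eight of ten or more of these steps the sum lay that near the barrier at ωB97M-V/def2-TZVP. On this step itself 36.0 kcal/mol with the median added gives 37.6 kcal/mol, 0.2 kcal/mol from the 37.4 kcal/mol at ωB97M-V/def2-TZVP: within that allowance; taken as it is, the barrier at M06-2X/def2-TZVP misses that at ωB97M-V/def2-TZVP by 1.4 kcal/mol; this step is itself among the 35 steps counted.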